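The bonds to make and break, named by their atom labels, can be read from the drawn reaction: `Cl[C:1]#[N+:4][O-:3].CO[C@H](C)[CH:8]=[O:9]>>CO[C@H](C)[C@@H:8]1[O:3][N:4]=[C:1](Cl)[O:9]1`. The step drawn here, read from left to right, is a 1,3-dipolar cycloaddition of a nitrile oxide to a carbonyl group. C1-O9 and O3-C8 are the two bonds to make, and no bond on the drawing has to break outright. One partner is a small nitrile oxide: C1 carries a chlorine atom and a triple bond to N4, and N4, formally positive, carries O3, formally negative. The other partner is an aldehyde: C8 carries a hydrogen atom, a double bond to O9 and a side carbon, a stereocentre that bears a methoxy group and a methyl group. O9-C8 drops to a single bond. C1-N4 is drawn double in the product, and the formal charges on N4 and O3 are gone. The product is a five-membered ring of C8, O3, N4, C1 and O9, and the drawing gives C8 a defined configuration as a new stereocentre. The level is B3LYP-D3(BJ)/def2-SVP throughout, and the kind of energy is electronic; a barrier is counted from the separated molecules; a solvent model enters by single points alone, on the geometries optimised in the gas phase. The barrier of this step is 6.4 kcal/mol in the gas phase, 9.5 kcal/mol in a conductor-like polarizable continuum model of acetonitrile; the shift with the change of medium is +3.1 kcal/mol. Taking the 72 counted steps of the class together, the median of the shifts is +2.8 kcal/mol, and +2.3 kcal/mol to +3.5 kcal/mol is the span of eight in ten; this step, itself counted, lies within that span. With a further step of the class in view, its barrier in the gas phase plus 2.8 kcal/mol stands for the one in the conductor-like model of acetonitrile; the margin that goes with the estimate is 0.7 kcal/mol, the farthest that the span runs from its median; the margin is as wide as the shift scatters in the class and says nothing of a model's accuracy. Taking this step as the case, 6.4 kcal/mol plus 2.8 kcal/mol is 9.2 kcal/mol, and the calculation in the conductor-like model of acetonitrile has 9.5 kcal/mol, a distance of 0.3 kcal/mol, inside the margin; the barrier in the gas phase, left as it is, lies 3.1 kcal/mol from the value computed in the conductor-like model of acetonitrile.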